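Exam question: follow the step `C[C:3]1=[CH:5][C@H:4](Cl)[O:7]1>>C[C:3](/[CH:5]=[CH:4]/Cl)=[O:7]` from its reactant end to its product end, and give the position of the transition state and the height of the barrier.

Answer: One bond has to be broken, O7-C4, and no bond forms between atoms that are unbonded in the reactant. O7-C3 rises to a double bond, C5-C4 rises to a double bond, and C3-C5 drops to a single bond. Those four bonds are the whole of the change, and every other bond stays as drawn.

The reactant `C[C:3]1=[CH:5][C@H:4](Cl)[O:7]1` is a ring of four atoms: O7 is joined to C3 and to C4, and C5 stands between C3 and C4. C3 carries the methyl group and the drawn double bond to C5, C4 carries the chlorine and a hydrogen, and C5 carries one hydrogen. C4 is drawn as a stereocentre in the reactant and is one no longer in the product. The product `C[C:3](/[CH:5]=[CH:4]/Cl)=[O:7]` has no ring: the methyl group and O7 both stand on C3, the chlorine stays on C4, and the chain runs from C3 through C5 to C4. C3 is bonded to O7 in both structures, so that oxygen stays attached to the chain.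

As drawn, from left to right, this step is a four-electron ring opening of a 2H-oxete.

Two conventions come in here. Energies are given in electronic energy at B3LYP-D3(BJ)/def2-SVP in the gas phase, unless something else is named, and a barrier is counted from the minimum at the reactant end of the path. Charges are IAO charges and bond orders are Wiberg bond orders in the IAO basis.

The bond to look at on the climb is O7-C4, the one that breaks. At 28% of the stretch of the path in which the bonds change the electronic energy at B3LYP-D3(BJ)/def2-SVP in the gas phase is 15.7 kcal/mol above the minimum at the reactant end of the path, with O7-C4 at 1.75 Å (bond order 0.74).

Where on that stretch does the transition state lie? The transition state comes at 53% of the stretch of the path in which the bonds change.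

How far have the bond changes come at that point? Judged by how far the bond changes have come, the transition state is central.

How high is it? The climb comes out as a barrier of 19.6 kcal/mol in electronic energy above the minimum at the reactant end of the path at B3LYP-D3(BJ)/def2-SVP in the gas phase. Beside it stands a barrier of 23.3 kcal/mol in electronic energy above the minimum at the reactant end of the path at ωB97M-V/def2-TZVP//B3LYP-D3(BJ)/def2-SVP in the gas phase.

Do the four bonds change in one go or in separate stages? Along the path the bonds change in one stage.

And O7-C4, the one bond that breaks: where on the stretch does it reach the midpoint of its change? O7-C4 reaches half of its change at 55% of the stretch of the path in which the bonds change.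

The bond to look at on the far side of the transition state is again O7-C4. At 94% of the stretch of the path in which the bonds change the electronic energy at B3LYP-D3(BJ)/def2-SVP in the gas phase is 8.7 kcal/mol above the minimum at the reactant end of the path, with O7-C4 at 2.24 Å (bond order 0.13). The point at 94% of that stretch is not the path's end: its energy stands 36.6 kcal/mol above the minimum at the product end of the path. The step has a -27.9 kcal/mol reaction energy in electronic energy between the minima at the two ends of the path at B3LYP-D3(BJ)/def2-SVP in the gas phase.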